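The question is what the step `[Cl:5][C:6][Cl:8].CC(C)(C1OCCO1)[C:2]#[CH:9]>>CC(C)(C1OCCO1)[C:2]1=[CH:9][C@:6]1([Cl:5])[Cl:8]` does, how high its barrier is, and what its transition state looks like.

The forecaster reasoned that the carbene carbon C6 would come at the triple bond sideways and would form both new bonds in one motion. It reasoned that the approach should lean toward the terminal carbon C9, which it judged the less hindered and the richer in electrons. The forecaster expected the quaternary group on C2 to push the carbene away from that end. Both forming distances should stay long at the saddle point, and C6-C9 should be the shorter of the two, while C6-C2 should be the longer. The forecaster argued that a strongly exothermic step should reach its saddle point early. It assumed that the two chlorines on C6 would stabilise the carbene and, mistakenly, that this would keep the transition state early; such stabilisation in fact tends to make a transition state later. The forecaster judged that the stiff triple bond and the stabilised carbene should put the barrier above that of a simple alkene. It expected the barrier to stay below the cost of any stepwise or polar route.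

The step drawn here, read from left to right, is an addition of a singlet carbene to an alkyne (a cyclopropene forms). Partner A is `[Cl:5][C:6][Cl:8]`, which bears Cl5, C6 and Cl8, and partner B is `[CH:9]#[C:2]C(C)(C)C1OCCO1`, which bears C2 and C9. C9 is the terminal carbon of the triple bond and carries its hydrogen. C2 carries the quaternary carbon, which bears two methyl groups and a ring with two oxygen atoms. Two new bonds form, C6-C9 and C6-C2, and C9-C2 is drawn double in the product. C6 keeps both chlorine atoms in the product.

The optimised saddle point has a C6-C9 distance of 2.56 Å at the transition state; the forecast of 2.20 Å for C6-C9 is 0.36 Å shorter than the calculated value. The other forming bond has a C6-C2 distance of 2.19 Å; the forecast of 2.60 Å for C6-C2 is 0.41 Å longer than the calculated value. The ring of the product then has a C6-C9 distance of 1.45 Å at the product end of the path and a C6-C2 distance of 1.46 Å.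

For the energies, what follows is electronic energy at ωB97M-V/def2-TZVP on geometries from B3LYP-D3(BJ)/def2-SVP in the gas phase wherever nothing else is named, with each barrier counted from the separated molecules. Across the whole step the calculation finds a reaction energy in electronic energy between the separate, relaxed molecules of the two sides at ωB97M-V/def2-TZVP//B3LYP-D3(BJ)/def2-SVP in the gas phase that comes to -69.5 kcal/mol. On the cost of reaching the saddle-point geometry, the electronic distortion energy of partner B at B3LYP-D3(BJ)/def2-SVP in the gas phase, 3.2 kcal/mol, is larger than that of partner A, 0.4 kcal/mol. Against that distortion stands an electronic interaction energy of -5.9 kcal/mol between the two distorted partners at the transition state at B3LYP-D3(BJ)/def2-SVP in the gas phase. The step itself has a barrier of 2.5 kcal/mol in electronic energy above the separated molecules at ωB97M-V/def2-TZVP//B3LYP-D3(BJ)/def2-SVP in the gas phase. The blind forecast of 9.0 kcal/mol for the barrier in electronic energy above the separated molecules at ωB97M-V/def2-TZVP//B3LYP-D3(BJ)/def2-SVP in the gas phase lies 6.5 kcal/mol over the calculated value.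

For the bonds at the saddle point, by bond order is meant the Wiberg bond order in the IAO basis, by charge the IAO charge, at B3LYP-D3(BJ)/def2-SVP. The forming bonds show a C6-C9 bond order of 0.26 at the transition state and a C6-C2 bond order of 0.26. Of the bonds already present, the calculation shows a C9-C2 bond order of 2.58, a Cl5-C6 bond order of 1.19 and a C6-Cl8 bond order of 1.19. As for progress along the change in bond order, C6-C9 stands at 25% of its change in bond order, and C6-C2 stands at 26% of its change in bond order. C6-C2 and C6-C9 are about equally far along at the transition state. On average the two forming bonds stand at 26% of their change in bond order at the transition state. On the position of the saddle point along the path, the blind forecast that the transition state would be early holds: the saddle point is early.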